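`CC(C)C/[C:3]([CH3:4])=[CH:9]/[CH:7]=[O:6]>>CC(C)C[C:3](=[CH2:4])/[CH:9]=[CH:7]\[OH:6]`

`O=[N+]([O-])c1ccc(/[C:3]([CH3:4])=[CH:9]/[CH:7]=[O:6])cc1>>O=[N+]([O-])c1ccc([C:3](=[CH2:4])/[CH:9]=[CH:7]\[OH:6])cc1`

The pair shown is made of two reactions of a single class: from left to right as drawn, a [1,5] sigmatropic shift of hydrogen from a methyl group, cis to the carbonyl group, to the oxygen of an enone or enal, giving a dienol each time.

The single change between the two reactions is the group on C3: an isobutyl group in the isobutyl member, a 4-nitrophenyl group in the 4-nitrophenyl member. The left-hand side of each reaction is an enal with C7 as its aldehyde carbon, bonded to O6 and to C9, and with C4 as a methyl group on C3 that carries H4. The right-hand side of each is a dienol, with C4 as a terminal methylene carbon and O6 as a hydroxyl oxygen. In both members the right-hand side has a bond H4-O6 that the left-hand side lacks, and the bond H4-C4 of the left-hand side is gone. C4-C3 and C9-C7, single bonds on the left-hand side, are double bonds on the right-hand side; C3-C9 and C7-O6, double bonds on the left-hand side, are single bonds on the right-hand side. The changed group sits on C3 on both sides, on an atom whose bonds change. The isobutyl group is attached there through its methylene carbon, the 4-nitrophenyl group through a ring carbon, and the nitro group of the latter stands at the para position of that ring, further off from the atoms whose bonds change.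

The level B3LYP-D3(BJ)/def2-SVP and electronic energy are common to the four reaction energies; lower means further towards the negative; at 1.0 kcal/mol or less apart, two reaction energies are too close to call; the structures of reactants and products were optimised once, in the gas phase, and both media use them; right-hand side less left-hand side, taken between the reactant and the product, each at its lowest located minimum: that is either member's reaction energy. Taken in the gas phase, the reaction energy is 12.0 kcal/mol in the isobutyl member's case and 8.8 kcal/mol in the 4-nitrophenyl member's; the two differ by 3.2 kcal/mol, with the 4-nitrophenyl member the lower. The isobutyl member's reaction energy in a conductor-like polarizable continuum model of toluene amounts to 12.4 kcal/mol, the 4-nitrophenyl member's to 9.1 kcal/mol; the two differ by 3.3 kcal/mol, with the 4-nitrophenyl member the lower. The 4-nitrophenyl member's reaction energy less the isobutyl member's equals the energy of an exchange on paper, in which the 4-nitrophenyl member's reaction runs forwards and the isobutyl member's backwards. The step from the gas phase to the conductor-like model of toluene changes the reaction energy of the isobutyl member by +0.4 kcal/mol and that of the 4-nitrophenyl member by +0.3 kcal/mol; the difference between the two changes by 0.1 kcal/mol, from -3.2 kcal/mol to -3.3 kcal/mol. From 67 reactions of this class 75 pairs were formed and counted: by size, reaction energies shift by 0.3 kcal/mol in the median and differences change by 0.1 kcal/mol; eight in ten differences change by no more than 0.3 kcal/mol; 44 pairs can be ranked in the gas phase, and in the conductor-like model of toluene the ranking is unchanged in 42, reversed in none and lost, as too close, in 2; this pair is part of that count. If a further pair from the class is to be judged, the difference in the gas phase is kept as the estimate in the conductor-like model of toluene, with 0.3 kcal/mol either way covering eight cases out of ten; in 42 of the 44 ranked pairs the lower member stays the same; single reaction energies are shifted at least twice as much, 0.3 kcal/mol against 0.1 kcal/mol in the median; the 0.3 kcal/mol reflects how the differences scatter, not how accurate the continuum model is. The rule, applied to this pair, misses by 0.1 kcal/mol, within the 0.3 kcal/mol allowed; the ranking is the same both times: the 4-nitrophenyl member lies lower in the gas phase and in the conductor-like model of toluene.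

How often such an estimate holds was counted on some computed cases of the class; for further cases it may hold less often.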